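`C[C@]1(C=O)C[C@:2]2(C)[N:8]=[CH:3][C@H:4]1[N:6]=[N:7]2`

As drawn, the two bridgehead carbons of the reactant carry different groups: C2 bears a methyl group and a methylene carbon, while C4 bears a hydrogen and a quaternary carbon. That quaternary carbon, next to C4, holds a methyl group and a formyl group, and the methylene carbon links it to C2. C3 bears a hydrogen. The reactant, `C[C@]1(C=O)C[C@:2]2(C)[N:8]=[CH:3][C@H:4]1[N:6]=[N:7]2`, is bicyclic: C2 and C4 are joined by three bridges of two atoms each. One bridge is N7 and N6, joined by a double bond; one is N8 and C3, also joined by a double bond; the third is the methylene carbon with the quaternary carbon. Any two of these bridges, with the two bridgehead carbons, make up a six-membered ring.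

The whole change is drawn as `C[C@]1(C=O)C[C@:2]2(C)[N:8]=[CH:3][C@H:4]1[N:6]=[N:7]2>>C[C@]1(C=O)C[C:2](C)=[N:8][CH:3]=[CH:4]1.[N:6]#[N:7]`. In this one step C2-N7 and N6-C4 break, and N6 and N7 leave the bicycle as dinitrogen, `[N:6]#[N:7]`, in which N7-N6 rises to a triple bond. In the ring left behind, C2-N8 rises to a double bond, C3-N8 drops to a single bond, and C4-C3 rises to a double bond.

The organic product, `C[C:2]1=[N:8][CH:3]=[CH:4][C@@](C)(C=O)C1`, is a six-membered ring of five carbons and one nitrogen. Going round it from N8, the atoms are C2, the methylene carbon, the quaternary carbon, C4 and C3. The methyl group stays on C2, and the hydrogens stay on C3 and C4. The quaternary carbon keeps its methyl and formyl groups and remains a stereocentre, whereas C2 and C4, both stereocentres in the reactant, are stereocentres no longer.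

This reaction's class has a card, which rests on 40 reactions of our own computing; each is, as drawn, a retro-Diels-Alder loss of dinitrogen from the bicyclic adduct of an azine and an alkene, and has a path that joins its two ends; all of them start from the adduct of a 1,2,4-triazine and a 1,1-disubstituted alkene. At ωB97M-V/def2-TZVP//B3LYP-D3(BJ)/def2-SVP in the gas phase, all energies are electronic; a barrier counts from the minimum at the reactant end of the path. On the card the middle eight tenths of the barriers run from 9.3 kcal/mol to 11.2 kcal/mol, around a median of 10.2 kcal/mol. The card's test on itself: each member is left out in turn and given the median of the others; the mean absolute error is 0.7 kcal/mol, and 100% of the estimates lie within two kcal/mol. This reaction's own estimate, made without it, is 10.3 kcal/mol. Computed for this reaction itself, the barrier is 10.2 kcal/mol. That lies inside the span of the card's middle eight tenths. At 0.1 kcal/mol too high, the estimate's miss is smaller than the card's mean error of 0.7 kcal/mol. At the saddle point, for C2-N7 eight of ten of the card's reactions have 1.80 Å to 1.87 Å, the card estimates 1.82 Å, and the calculation gives 1.79 Å; for N6-C4 eight of ten of the card's reactions have 1.77 Å to 1.84 Å, the card estimates 1.82 Å, and the calculation gives 1.84 Å. The saddle point is early, judged by how far the bond changes have come.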